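Let us stand at the reactant end of the path and read the board, with every bond as drawn: `c1coc(C[C:2](Cc2ccco2)=[O+:8][O-:5])c1>>c1coc(C[C:2]2(Cc3ccco3)[O:5][O:8]2)c1`. On the left, C2 is the carbon to watch. It carries two arms, and they are the same arm twice: a methylene group joined to a five-membered ring that holds one oxygen atom and two carbon-carbon double bonds. C2 is doubly bonded to O8, which bears a formal positive charge. O8 is singly bonded to O5, which bears a formal negative charge, and O5 has no other partner. So C2, O8 and O5 form an open chain on the left.

On the right, we read around a three-membered ring: C2 is bonded to O5, O5 to O8, and O8 back to C2. Both formal charges are gone. C2 has three neighbours on the left and four on the right, two in the arms and two in the ring. The arms and their rings are drawn alike on the two sides of the arrow.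

As drawn, from left to right, this step is a closure of a carbonyl oxide to a dioxirane.

Let us count what changes in the drawing. One bond forms: C2-O5 closes the ring. C2-O8 drops to a single bond.

We need two conventions on the board. For the energies, barriers are counted from the minimum at the reactant end of the path; unless something else is named they are given in electronic energy, in the gas phase, at B3LYP-D3(BJ)/def2-SVP. For the bonds, bond orders are Wiberg bond orders in the IAO basis.

Now we take the path as the calculation has it. The path runs in one stage. Our eyes go to C2-O5, the new bond.

2% into the stretch of the path in which the bonds change, the electronic energy at B3LYP-D3(BJ)/def2-SVP in the gas phase stands at 21.5 kcal/mol above the minimum at the reactant end of the path; C2-O5 is 2.04 Å long (bond order 0.33).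

Where does the transition state lie? The transition state lies at 4% of the stretch of the path in which the bonds change.

How high does the path climb? The calculation puts the climb at a barrier of 21.5 kcal/mol in electronic energy above the minimum at the reactant end of the path at B3LYP-D3(BJ)/def2-SVP in the gas phase. Beside it stands a barrier of 18.5 kcal/mol in electronic energy above the minimum at the reactant end of the path at ωB97M-V/def2-TZVP//B3LYP-D3(BJ)/def2-SVP in the gas phase.

How far has the bond change come at the transition state? Judged by how far the bond change has come at the transition state, 9% (under 40% early, over 60% late), the transition state is early; the per cent of the stretch says where it lies on the way, which is another measure.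

And where on the stretch does C2-O5 reach the midpoint of its change? C2-O5 reaches half of its change at 41% of the stretch of the path in which the bonds change.

We turn back to C2-O5 and read its length and order once again.

98% into the stretch of the path in which the bonds change, the electronic energy at B3LYP-D3(BJ)/def2-SVP in the gas phase stands at 7.0 kcal/mol below the minimum at the reactant end of the path; C2-O5 is 1.47 Å long (bond order 0.88).

The point at 98% of that stretch is not the path's end: its energy stands 12.0 kcal/mol above the minimum at the product end of the path. The path as a whole carries a -19.0 kcal/mol reaction energy in electronic energy between the minima at the two ends of the path at B3LYP-D3(BJ)/def2-SVP in the gas phase.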